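Start with the drawing, the way I would at the bench. The starting material is `CC(C)[S@:1](=[O:9])[S:7][CH2:3]c1ccc(F)cc1`. S1 carries an isopropyl group and the oxygen O9, and it is bonded to S7. S7 is bonded in turn to C3, a benzylic carbon that holds H3 and a para-fluorophenyl ring. The chain therefore has an oxygen at one end and a hydrogen at the other, with two sulfurs and a carbon between them.

The whole step as drawn is `CC(C)[S@:1](=[O:9])[S:7][CH2:3]c1ccc(F)cc1>>CC(C)[S:1][OH:9].Fc1ccc([CH:3]=[S:7])cc1`. Reading across, H3-O9 forms, H3-C3 breaks and S7-S1 breaks. C3-S7 rises to a double bond and S1-O9 drops to a single bond. As drawn, from left to right, this step is a syn elimination of a thiosulfinate over five centres, giving a thiocarbonyl compound and a sulfenic acid.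

The saddle point and the minima on both sides were optimised at B3LYP-D3(BJ)/def2-SVP, and in the calculation the reacting atoms at that saddle point form a ring of five atoms. I want to know three things. How high is the barrier at the level of those geometries? What reaction energy goes with it? How far do the two numbers differ at other levels on the same structures?

Unless something else is named, an energy here is an electronic energy at B3LYP-D3(BJ)/def2-SVP in the gas phase and a barrier is counted from the reactant at its lowest located minimum. For this step the calculation finds a 15.6 kcal/mol barrier in electronic energy above the reactant at its lowest located minimum at B3LYP-D3(BJ)/def2-SVP in the gas phase. Beside that barrier stands a reaction energy that comes to 13.8 kcal/mol in electronic energy between the separate, relaxed molecules of the two sides at B3LYP-D3(BJ)/def2-SVP in the gas phase.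

Now strip the dispersion term off that level and keep the same basis set. This leaves a 13.5 kcal/mol barrier in electronic energy above the reactant at its lowest located minimum at B3LYP/def2-SVP//B3LYP-D3(BJ)/def2-SVP in the gas phase. The two sides then stand at a reaction energy that comes to 3.8 kcal/mol in electronic energy between the separate, relaxed molecules of the two sides at B3LYP/def2-SVP//B3LYP-D3(BJ)/def2-SVP in the gas phase. At B3LYP-D3(BJ)/def2-SVP, in electronic energy, the D3(BJ) dispersion term raises the barrier, counted from the reactant at its lowest located minimum, by 2.1 kcal/mol.

Next, keep the basis set and swap in another functional with the dispersion term on. Here the step has a 15.6 kcal/mol barrier in electronic energy above the reactant at its lowest located minimum at PBE0-D3(BJ)/def2-SVP//B3LYP-D3(BJ)/def2-SVP in the gas phase. The two sides come with a reaction energy that comes to 16.7 kcal/mol in electronic energy between the separate, relaxed molecules of the two sides at PBE0-D3(BJ)/def2-SVP//B3LYP-D3(BJ)/def2-SVP in the gas phase. Set against B3LYP-D3(BJ)/def2-SVP, PBE0-D3(BJ)/def2-SVP//B3LYP-D3(BJ)/def2-SVP moves the barrier, counted from the reactant at its lowest located minimum, by 0.0 kcal/mol: the two values count as about the same; both barriers are in electronic energy in the gas phase.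

For the remaining three levels the basis set changes as well, and the structures stay as they were. The first of them brings a 24.5 kcal/mol barrier in electronic energy above the reactant at its lowest located minimum at M06-2X/def2-TZVP//B3LYP-D3(BJ)/def2-SVP in the gas phase. With it goes a reaction energy that comes to 17.5 kcal/mol in electronic energy between the separate, relaxed molecules of the two sides at M06-2X/def2-TZVP//B3LYP-D3(BJ)/def2-SVP in the gas phase. Set against B3LYP-D3(BJ)/def2-SVP, M06-2X/def2-TZVP//B3LYP-D3(BJ)/def2-SVP raises the barrier, counted from the reactant at its lowest located minimum, by 8.9 kcal/mol; both barriers are in electronic energy in the gas phase.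

The second of the three brings a 27.1 kcal/mol barrier in electronic energy above the reactant at its lowest located minimum at ωB97X-D/def2-TZVP//B3LYP-D3(BJ)/def2-SVP in the gas phase. Its partner for the two sides is a reaction energy that comes to 20.0 kcal/mol in electronic energy between the separate, relaxed molecules of the two sides at ωB97X-D/def2-TZVP//B3LYP-D3(BJ)/def2-SVP in the gas phase. Set against B3LYP-D3(BJ)/def2-SVP, ωB97X-D/def2-TZVP//B3LYP-D3(BJ)/def2-SVP raises the barrier, counted from the reactant at its lowest located minimum, by 11.5 kcal/mol; both barriers are in electronic energy in the gas phase.

That leaves one level, which brings a 27.0 kcal/mol barrier in electronic energy above the reactant at its lowest located minimum at ωB97M-V/def2-TZVP//B3LYP-D3(BJ)/def2-SVP in the gas phase. The two sides here stand at a reaction energy that comes to 19.6 kcal/mol in electronic energy between the separate, relaxed molecules of the two sides at ωB97M-V/def2-TZVP//B3LYP-D3(BJ)/def2-SVP in the gas phase. Set against B3LYP-D3(BJ)/def2-SVP, ωB97M-V/def2-TZVP//B3LYP-D3(BJ)/def2-SVP raises the barrier, counted from the reactant at its lowest located minimum, by 11.4 kcal/mol; both barriers are in electronic energy in the gas phase.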